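Start with what sits around the reacting atoms in `C[C:7](C)=[C:5](N)O[CH:1]=[O:4]`. C7 carries two methyl groups and is double-bonded to C5. C5 holds an amino group and an oxygen, and that oxygen links it to the formyl carbon C1, which has one hydrogen and the double bond to O4. The alkene and the carbonyl group therefore belong to one molecule, with a single oxygen atom as the bridge between them.

The product `C[C:7]1(C)[O:4][CH:1]2O[C:5]21N` tells which bonds are needed. C5-C1 forms, and with the bridging oxygen that makes a three-membered ring. C7-O4 forms, and a four-membered ring of C7, O4, C1 and C5 results, sharing an edge with the small one. C5-C7 drops to a single bond, and C1-O4 drops to a single bond too. At the saddle point the reacting atoms form a ring of four atoms. The geometries of the saddle point and of the minima on both sides were found at B3LYP-D3(BJ)/def2-SVP; the other levels are single points on those geometries.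

How high is the climb to that saddle point, and how much does the number move when the level changes? Does the dispersion term count for anything here? A word on bookkeeping comes ahead of the energies: barriers are counted from the minimum at the reactant end of the path; unless something else is named they are given in electronic energy, in the gas phase, at B3LYP-D3(BJ)/def2-SVP.

Take the dispersion term to begin with. The calculation gives that at B3LYP-D3(BJ)/def2-SVP, in electronic energy, the D3(BJ) dispersion term moves the barrier, counted from the minimum at the reactant end of the path, by 0.5 kcal/mol, which counts as about the same.

Two further levels remain to be looked at. According to the calculation, in electronic energy in the gas phase, the change from B3LYP-D3(BJ)/def2-SVP to M06-2X/def2-TZVP//B3LYP-D3(BJ)/def2-SVP raises the barrier, counted from the minimum at the reactant end of the path, by 1.2 kcal/mol. For the other of the two, the calculation gives that in electronic energy in the gas phase, the change from B3LYP-D3(BJ)/def2-SVP to ωB97M-V/def2-TZVP//B3LYP-D3(BJ)/def2-SVP lowers the barrier, counted from the minimum at the reactant end of the path, by 1.8 kcal/mol.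

Now the barriers themselves, in the same order of levels. With the dispersion term left out, the calculation gives a 77.3 kcal/mol barrier in electronic energy above the minimum at the reactant end of the path at B3LYP/def2-SVP//B3LYP-D3(BJ)/def2-SVP in the gas phase. The next single point gives a 77.9 kcal/mol barrier in electronic energy above the minimum at the reactant end of the path at M06-2X/def2-TZVP//B3LYP-D3(BJ)/def2-SVP in the gas phase. The remaining single point gives a 74.9 kcal/mol barrier in electronic energy above the minimum at the reactant end of the path at ωB97M-V/def2-TZVP//B3LYP-D3(BJ)/def2-SVP in the gas phase.

What does the closed product cost against the open starting material? On the geometry's own level the calculation gives a reaction energy in electronic energy between the minima at the two ends of the path at B3LYP-D3(BJ)/def2-SVP in the gas phase that comes to 40.1 kcal/mol. Then comes a reaction energy in electronic energy between the minima at the two ends of the path at M06-2X/def2-TZVP//B3LYP-D3(BJ)/def2-SVP in the gas phase that comes to 35.1 kcal/mol. The series closes with a reaction energy in electronic energy between the minima at the two ends of the path at ωB97M-V/def2-TZVP//B3LYP-D3(BJ)/def2-SVP in the gas phase that comes to 34.0 kcal/mol.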